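Which bonds break, which change their order, and how high is the barrier when the cyclobutanone in `O=[C:9]1[CH2:3][CH2:7][C@@H:6]1c1ccccn1>>O=[C:9]=[CH2:3].c1ccc([CH:6]=[CH2:7])nc1` comes apart? The step drawn here, read from left to right, is a [2+2] cycloreversion of a cyclobutanone to a ketene and an alkene.

C3-C7 breaks and C6-C9 breaks, and the drawn structures show no bond forming between atoms that were unbonded. The other two ring bonds, C3-C9 and C7-C6, each rise to a double bond. The four bonds of the ring thus divide into two opposite pairs: one pair is cut, and the other pair stays as the double bonds of the two products.

The reactant is a single neutral molecule, `O=[C:9]1[CH2:3][CH2:7][C@@H:6]1c1ccccn1`, with a four-membered carbocycle as its core. Going round the ring, the atoms are C9, C3, C7 and C6. C9 is the carbonyl carbon; it bears the oxygen and no hydrogen. C3 and C7 are two adjacent methylene groups, and C3 stands next to the carbonyl. C6 closes the ring back to C9 and bears one hydrogen and a pyridine ring, attached through the pyridine carbon next to the ring nitrogen. C6 is also the one stereocentre of the reactant, drawn with a defined configuration. None of the atoms carries a formal charge.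

The broken bonds are therefore of two sorts. C3-C7 joins the two methylene carbons, and C6-C9 joins the substituted carbon to the carbonyl carbon.

Two neutral molecules stand on the right. The ketene `[CH2:3]=[C:9]=O` has the new double bond between C9 and C3, so that C9 is doubly bonded to both its neighbours and C3 is a methylene end. The alkene `[CH2:7]=[CH:6]c1ccccn1` has the new double bond between C6 and C7, with C7 as a methylene end and C6 bearing its hydrogen and the pyridine ring, which is drawn the same on both sides of the arrow.

Both barriers count from the reactant at its lowest located minimum, at B3LYP-D3(BJ)/def2-SVP, with geometries and harmonic frequencies of that level, as an ideal gas at 298.15 K and 1 atm; in this class one molecule passes through the saddle point. The Gibbs free energy of activation is the electronic barrier plus the changes in zero-point energy and thermal enthalpy, plus the entropy term, which is minus the temperature times the change in entropy. The barrier goes from 48.6 kcal/mol in electronic energy to 47.3 kcal/mol in free energy: by -1.3 kcal/mol. 44 reactions counted for the class: a median correction of -1.9 kcal/mol, four in five between -2.7 kcal/mol and -1.4 kcal/mol; here it lies over that range. Among these reactions a correction of -1.9 kcal/mol brought the electronic barrier to the one in free energy, within a margin of 0.8 kcal/mol, in at least four cases in five. 48.6 kcal/mol less 1.9 kcal/mol leaves 46.7 kcal/mol; computed: 47.3 kcal/mol; the gap, 0.6 kcal/mol, lies inside the margin; the margin is the longer of that range's two sides from the median, so a reaction beyond the end nearer the median can still lie inside it.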